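`C[O:9][C:7][CH2:2]C1CCC1`

A methoxy group sits on C7 and a cyclobutyl ring on the neighbouring C2 in the reaction as drawn, `C[O:9][C:7][CH2:2]C1CCC1>>C[O:9]/[CH:7]=[CH:2]/C1CCC1`. The step drawn here, read from left to right, is a 1,2-shift of hydrogen in a singlet carbene.

In the reactant, C7 is the carbene carbon: it carries two bonds, one to O9 and one to C2, and it bears no hydrogen. O9 is the oxygen of the methoxy group, singly bonded to C7 and to a methyl carbon. C2 is a saturated carbon with four single bonds: to C7, to H2, to a second hydrogen and to one carbon of the cyclobutyl ring. That ring holds four carbons joined by single bonds, and it carries no further substituent. The ring carbon attached to C2 bears one hydrogen and has two ring neighbours. Neither side of the reaction carries a formal charge, and reactant and product hold the same atoms.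

The atom that changes its place is H2. The H2-C2 bond breaks and the H2-C7 bond forms, so H2 passes from C2 to the adjacent C7. C2-C7 rises to a double bond. The second hydrogen on C2, the methyl carbon on O9 and the bonds within the cyclobutyl ring stay as they are on both sides.

The product is an enol ether, and what is new in it is the carbon-carbon double bond between C2 and C7. C7 now bears the former H2 beside O9, and C2 bears one hydrogen and the cyclobutyl ring. The double bond is drawn with the methoxy group and the cyclobutyl ring on opposite sides.

Electronic energies in the gas phase, barriers from the reactant at its lowest located minimum; both levels on geometries from B3LYP-D3(BJ)/def2-SVP. The barrier of this step: 20.3 kcal/mol at B3LYP/def2-SVP; 20.7 kcal/mol at B3LYP-D3(BJ)/def2-SVP; the move, +0.4 kcal/mol. Of its class 117 steps are computed alike: for them that move has a median of +0.3 kcal/mol, and eight of ten lie between 0.0 kcal/mol and +1.3 kcal/mol: this step lies inside that span. A small median move, +0.3 kcal/mol: what counts on a next step of this class computed alike is the allowance, 1.0 kcal/mol around the barrier at B3LYP/def2-SVP with the median added: it held in eight of ten or more of these steps. For this step the sum is 20.6 kcal/mol and the barrier at B3LYP-D3(BJ)/def2-SVP 20.7 kcal/mol: 0.1 kcal/mol apart, within the allowance; taken as it is, the barrier at B3LYP/def2-SVP misses that at B3LYP-D3(BJ)/def2-SVP by 0.4 kcal/mol; this step is one of the 117 steps counted.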